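Take the groups around the reacting atoms, as drawn in the reaction: `C[C:5](Br)=[CH2:1].C[C:4](=[O:3])[O:7][OH:10]>>C[C@:5]1(Br)[CH2:1][O:10]1.C[C:4]([OH:3])=[O:7]`. The step drawn here, read from left to right, is an epoxidation of an alkene by a peracid (the Prilezhaev reaction).

What sits on the alkene? Its double bond joins C5 and C1. C5 bears a bromine atom and a methyl group and carries no hydrogen, while C1 is a methylene end with two hydrogens and no other substituent. And the peracid? Read it along its chain: a methyl group on C4, C4 double-bonded to the carbonyl oxygen O3 and single-bonded to O7, O7 joined to O10, and O10 capped by H10.

Which bonds change? You can take O10 as the atom handed over to the alkene. The O10-O7 bond breaks, and the O10-H10 bond breaks as well. O10 gains two new partners: C1-O10 forms and C5-O10 forms, and the C1-C5 bond drops to a single bond. H10 ends up on the carbonyl oxygen: H10-O3 forms, and C4-O3 drops to a single bond. O7-C4 rises to a double bond.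

What is new in the products? On one side you have a three-membered ring of C1, C5 and O10, with C5 bearing the bromine atom and the methyl group and C1 bearing two hydrogens. On the other you have acetic acid, in which O7 is now the carbonyl oxygen on C4 and O3 is a hydroxyl group bearing the former H10.

On geometries from B3LYP-D3(BJ)/def2-SVP throughout: electronic energies in the gas phase, with barriers from the separated molecules. From B3LYP/def2-SVP to B3LYP-D3(BJ)/def2-SVP this step's barrier goes from 18.8 kcal/mol to 15.0 kcal/mol: by -3.8 kcal/mol. Over 176 steps of the class, computed alike, that change has a median of -4.4 kcal/mol; its middle eight tenths run from -5.4 kcal/mol to -3.5 kcal/mol: this step lies inside that span. For a next step of this class computed alike: add the class's median to the barrier at B3LYP/def2-SVP and allow for 1.0 kcal/mol: in eight of ten or more of these steps the sum lay that near the barrier at B3LYP-D3(BJ)/def2-SVP. For this step the sum is 14.4 kcal/mol and the barrier at B3LYP-D3(BJ)/def2-SVP 15.0 kcal/mol: 0.6 kcal/mol apart, within the allowance; taken as it is, the barrier at B3LYP/def2-SVP misses that at B3LYP-D3(BJ)/def2-SVP by 3.8 kcal/mol; this step is one of the 176 steps counted.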